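`COC(OC)[CH2:7][CH2:4][S@+:5](C)[CH2-:1]`

The sulfur S5 of `[CH2-:1][S@@+:5](C)[CH2:4][CH2:7]C(OC)OC` bears a positive formal charge and three carbon groups: a methyl group, the methylene carbon C1 with its negative formal charge, and the methylene carbon C4. C4 is joined to C7, also a methylene carbon, and C7 carries the hydrogen H7, one other hydrogen and a carbon bearing two methoxy groups. The two formal charges stand on the neighbouring atoms S5 and C1, and the molecule is neutral overall. The reaction as drawn is `COC(OC)[CH2:7][CH2:4][S@+:5](C)[CH2-:1]>>C[S:5][CH3:1].COC(OC)[CH:7]=[CH2:4]`. As drawn, from left to right, this step is an alpha',beta elimination of a free sulfonium ylide over five centres, the ylide carbon taking the beta hydrogen, giving an alkene and a sulfide. The reacting atoms form the chain C1, S5, C4, C7, H7, with C1 at one end and H7 at the other. One molecule gives two. The bond H7-C7 breaks and the new bond H7-C1 forms, which gives C1 a third hydrogen. In the same step, C4-S5 breaks and C7-C4 rises to a double bond. S5 and C1 now bear no formal charge in the sulfide `C[S:5][CH3:1]`, where S5 has two methyl groups. In the alkene `[CH2:4]=[CH:7]C(OC)OC`, the new double bond joins C7, which bears one hydrogen and the carbon with the two methoxy groups, to C4, a terminal methylene carbon. B3LYP-D3(BJ)/def2-SVP for energies, geometries and harmonic frequencies alike, an ideal gas at 298.15 K and 1 atm; in this class one molecule passes through the saddle point, and barriers count from the reactant at its lowest located minimum. To the electronic barrier are added the changes in zero-point energy and thermal enthalpy and the entropy term, which is minus the temperature times the change in entropy. In free energy the barrier of this step reads 9.9 kcal/mol, in electronic energy 10.9 kcal/mol: they differ by the correction, -1.0 kcal/mol. Among 62 steps of this class the correction runs from -2.4 kcal/mol to -1.3 kcal/mol in four cases of five, with -1.9 kcal/mol as its median; the step told here lies over that range. Expect a further step's barrier in free energy to be its electronic barrier less 1.9 kcal/mol, with a margin of 0.6 kcal/mol, as in at least four of five counted steps of the class. For this step the median correction gives 9.0 kcal/mol, the computed barrier 9.9 kcal/mol: a gap of 0.9 kcal/mol, outside the margin. B3LYP-D3(BJ)/def2-SVP puts this step's electronic barrier too low: on the same geometries ωB97M-V/def2-TZVP gives 19.7 kcal/mol.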